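`[BH3-:2][NH3+:9].c1ccc(/[CH:8]=[N:5]/c2ncco2)cc1`

Before any barrier is believed, what has to happen to the atoms? Two bonds must form, H9-N5 and H2-C8, and two must break, H9-N9 and B2-H2. The whole step is `[BH3-:2][NH3+:9].c1ccc(/[CH:8]=[N:5]/c2ncco2)cc1>>[BH2:2][NH2:9].c1ccc([CH2:8][NH:5]c2ncco2)cc1`. The hydrogen source is `[BH3-:2][NH3+:9]`, drawn with a formal negative charge on boron and a formal positive charge on nitrogen. H2 sits on B2 and H9 sits on N9. The other molecule is `[CH:8](=[N:5]\c1ncco1)/c1ccccc1`, in which C8 carries a phenyl ring and N5 carries an oxazole ring. The double bond C8-N5 drops to a single bond in `c1ccc([CH2:8][NH:5]c2ncco2)cc1`, where C8 now holds the former H2 and N5 holds the former H9. What is left of the hydrogen source is `BN`, drawn without formal charges.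

So much can be read from the drawings. What they leave open is the height of the saddle point, and here a sceptic asks at once: a height counted from where, in which kind of energy, and at which level? The convention has to be fixed before a number is quoted: barriers are counted from the separated molecules; unless something else is named they are given in electronic energy, in the gas phase, at B3LYP-D3(BJ)/def2-SVP. That level is also the one at which the saddle point and the minima on both sides were optimised; every other level named below is a single point on those structures.

The next thing to know is how much the answer depends on the level chosen. What does the same functional name with a Pople basis and with its dispersion term left out do to the barrier? Set against B3LYP-D3(BJ)/def2-SVP, B3LYP/6-31G(d)//B3LYP-D3(BJ)/def2-SVP raises the barrier, counted from the separated molecules, by 9.8 kcal/mol, both in electronic energy in the gas phase. What if the dispersion term is kept with that basis? Set against B3LYP-D3(BJ)/def2-SVP, B3LYP-D3(BJ)/6-31G(d)//B3LYP-D3(BJ)/def2-SVP raises the barrier, counted from the separated molecules, by 2.6 kcal/mol, both in electronic energy in the gas phase. How does a second level with a triple-zeta basis treat the same saddle point? Set against B3LYP-D3(BJ)/def2-SVP, PBE0-D3(BJ)/def2-TZVP//B3LYP-D3(BJ)/def2-SVP moves the barrier, counted from the separated molecules, by 0.3 kcal/mol, which counts as about the same, both in electronic energy in the gas phase. And the fourth of the other levels? Set against B3LYP-D3(BJ)/def2-SVP, ωB97X-D/6-311+G(d,p)//B3LYP-D3(BJ)/def2-SVP raises the barrier, counted from the separated molecules, by 3.0 kcal/mol, both in electronic energy in the gas phase.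

Shifts alone still hide the heights themselves, which are what a reader meets when a barrier is quoted. The starting value is a 3.3 kcal/mol barrier in electronic energy above the separated molecules at B3LYP-D3(BJ)/def2-SVP in the gas phase. In the same order of levels, the single points then give a 13.1 kcal/mol barrier in electronic energy above the separated molecules at B3LYP/6-31G(d)//B3LYP-D3(BJ)/def2-SVP in the gas phase. With the dispersion term kept comes a 5.9 kcal/mol barrier in electronic energy above the separated molecules at B3LYP-D3(BJ)/6-31G(d)//B3LYP-D3(BJ)/def2-SVP in the gas phase. The third of these levels yields a 3.6 kcal/mol barrier in electronic energy above the separated molecules at PBE0-D3(BJ)/def2-TZVP//B3LYP-D3(BJ)/def2-SVP in the gas phase. The series closes with a 6.3 kcal/mol barrier in electronic energy above the separated molecules at ωB97X-D/6-311+G(d,p)//B3LYP-D3(BJ)/def2-SVP in the gas phase.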